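`CC(C)/[CH:8]=[S+:5]/[O-:6].C[C:7]#[C:9]Br>>CC(C)[C@@H:8]1[S:5][O:6][C:9](Br)=[C:7]1C`

`N#CC/[CH:8]=[S+:5]/[O-:6].C[C:7]#[C:9]Br>>C[C:7]1=[C:9](Br)[O:6][S:5][C@H:8]1CC#N`

As drawn, from left to right, either reaction is a 1,3-dipolar cycloaddition of a sulfine (a thiocarbonyl oxide) to an alkyne.

The single change between the two structures is the group on C8: the isopropyl member has an isopropyl group there, the cyanomethyl member a cyanomethyl group, a methylene carbon that bears a cyano group. In each sulfine, C8 also carries one hydrogen and is doubly bonded to S5, which has a formal positive charge and is singly bonded to O6, which has a formal negative charge. The alkyne partner is one and the same molecule in both reactions: C7 bears a methyl group, C9 a bromine atom, and the two are joined by a triple bond. In both reactions two new bonds form, C8-C7 and O6-C9. As drawn, C8-S5 drops to a single bond, and C7-C9 is a double bond in the product. The varied group stands directly on a reacting atom: C8 gains the bond to C7. The product of each reaction is a five-membered ring running C8, S5, O6, C9, C7. In it C9 keeps its bromine, C7 its methyl group, and C8, now a saturated ring carbon, its hydrogen and the varied group.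

Both members' barriers are counted from the separated molecules; the barriers are given in electronic energy, in the gas phase; the energies at both levels rest on the geometries optimised at B3LYP-D3(BJ)/def2-SVP; which barrier is the lower is said only for gaps over 1.0 kcal/mol. At B3LYP-D3(BJ)/def2-SVP one finds a barrier of 14.0 kcal/mol for the isopropyl member and of 13.2 kcal/mol for the cyanomethyl member; at 0.8 kcal/mol apart the two are too close to call. At B3LYP-D3(BJ)/def2-TZVP the barrier is 21.4 kcal/mol for the isopropyl member and 20.1 kcal/mol for the cyanomethyl member; the gap is 1.3 kcal/mol, and the lower barrier is the cyanomethyl member's. With the change of level the isopropyl member's barrier moves by +7.4 kcal/mol and the cyanomethyl member's by +6.9 kcal/mol; the cyanomethyl member's barrier less the isopropyl member's makes a gap of -0.8 kcal/mol before the change and of -1.3 kcal/mol after, a move of 0.5 kcal/mol. With 562 pairs of 457 reactions of this class counted, 8.1 kcal/mol is the median size of a barrier's move and 0.6 kcal/mol that of a gap's; eight of ten gaps move by 1.0 kcal/mol or less; among the 276 pairs with a called gap at B3LYP-D3(BJ)/def2-SVP the order is the same at B3LYP-D3(BJ)/def2-TZVP for 217, the other way round for none and too close to call for 59; this pair is among those counted. When a further pair of the class is taken up, the gap at B3LYP-D3(BJ)/def2-SVP stands for the gap at B3LYP-D3(BJ)/def2-TZVP, give or take 1.0 kcal/mol in eight cases of ten; a barrier by itself moves by 8.1 kcal/mol in the median, at least twice as far as a gap (0.6 kcal/mol); these numbers leave aside how near either level comes to the truth. This pair's own move of the gap, 0.5 kcal/mol, lies within the 1.0 kcal/mol that covers eight cases of ten; and an order that cannot be called at B3LYP-D3(BJ)/def2-SVP is called at B3LYP-D3(BJ)/def2-TZVP: the lower barrier is the cyanomethyl member's.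

How often such an estimate holds was counted on some computed cases of the class; for further cases it may hold less often.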